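As drawn in `O=[S:1]1(=O)[CH2:2][C:8](OC(F)(F)F)=[C:7](C(F)(F)F)[CH2:9]1>>O=[S:1]=O.FC(F)(F)O[C:8](=[CH2:2])[C:7](C(F)(F)F)=[CH2:9]`, sulfur S1 bears two oxygens, each with a double bond, and is flanked by two methylene carbons, C2 and C9. Next to C2 stands C8, which bears a trifluoromethoxy group bound through its oxygen. Next to C9 stands C7, which bears a trifluoromethyl group bound through its carbon. C8 and C7 are joined to each other by a double bond, and neither carries a hydrogen. The reactant is a cyclic sulfone, a five-membered ring of one sulfur and four carbons, and it is the only molecule on the left of the arrow. In this step C2-S1 breaks and C9-S1 breaks, which opens the ring on both sides of sulfur and releases S1 with its two oxygens as sulfur dioxide. C2-C8 rises to a double bond, C7-C9 rises to a double bond, and C8-C7 drops to a single bond. The new organic product is an open-chain diene: C2 and C9 are now terminal methylene ends that bear no sulfur, and its two double bonds meet at C8 and C7. Neither product contains a ring.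

The numbers of 32 reactions of our own computing, each, as drawn, a cheletropic loss of sulfur dioxide from a 3-sulfolene to a diene, stand together on a card (a summary in numbers, counted over reactions of one class) of this reaction's class; they all start from a 3,4-disubstituted 3-sulfolene with a methoxy, methoxycarbonyl, phenyl or trifluoromethyl group on a double-bond carbon of the ring; they have 14 to 20 non-hydrogen atoms in all. From one of the card's reactions to the next the group on the other double-bond carbon changes. All energies here are electronic, at ωB97M-V/def2-TZVP//B3LYP-D3(BJ)/def2-SVP in the gas phase, and a barrier is measured from the minimum at the reactant end of the path. With 33.7 kcal/mol as their median, eight of ten of the card's barriers fall between 33.2 kcal/mol and 35.6 kcal/mol. With each member left out in turn, the median of the others misses its barrier by 1.3 kcal/mol on the mean and comes within two kcal/mol for 81% of them. For this reaction, left out of the count, the card says 33.7 kcal/mol. For this reaction the calculation gives a barrier of 33.2 kcal/mol. That lies at the lower edge of the span of the card's middle eight tenths, within 0.1 kcal/mol of that end. The estimate stands 0.5 kcal/mol too high, which is smaller than the 1.3 kcal/mol that the card errs by on the mean. For the two breaking bonds the card keeps two counts: one of the shorter and one of the longer in each reaction; at the saddle point, eight of ten of the card's reactions show the shorter breaking bond (C2-S1 here) at 2.09 Å to 2.30 Å; estimate 2.22 Å, calculation 2.29 Å; eight of ten of the card's reactions show the longer breaking bond (C9-S1 here) at 2.35 Å to 2.45 Å; estimate 2.41 Å, calculation 2.35 Å.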